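Notes to self, reading the drawing: `[CH:5]#[N+:3][CH2-:9].Fc1cccc([C:6]#[CH:4])c1>>Fc1cccc([C:6]2=[CH:4][CH:5]=[N:3][CH2:9]2)c1`. On the alkyne, C6 carries a meta-fluorophenyl ring and C4 carries one hydrogen; on the ylide, C5 carries one hydrogen and C9 is a methylene end with two hydrogens. As drawn, from left to right, this step is a 1,3-dipolar cycloaddition of a nitrile ylide to an alkyne.

Left side, two molecules. `[CH:5]#[N+:3][CH2-:9]` is the nitrile ylide: C5 is triply bonded to N3, N3 bears the formal plus charge, and C9, singly bonded to N3, bears the formal minus charge. `[CH:4]#[C:6]c1cccc(F)c1` is a terminal alkyne, with the triple bond between C4 and C6.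

Right side, one neutral molecule, `Fc1cccc([C:6]2=[CH:4][CH:5]=[N:3][CH2:9]2)c1`. It holds a five-membered ring with one nitrogen in it. Going round that ring, the atoms are C6, C4, C5, N3 and C9.

Two bonds form. C5-C4 is a new bond, joining the two hydrogen-bearing carbons, and C9-C6 is a new bond, joining the methylene end to the aryl-bearing carbon. No pair of bonded atoms comes apart entirely. C4-C6 is a triple bond on the left and a double bond on the right. The carbon-nitrogen triple bond of the ylide appears as a carbon-nitrogen double bond in the ring.

Only the level of the energy changes: the geometries are those of B3LYP-D3(BJ)/def2-SVP; each reaction energy is taken between the separate, relaxed molecules of the two sides; the energies are electronic, in the gas phase. This step's reaction energy is -93.8 kcal/mol at B3LYP-D3(BJ)/def2-SVP and -88.3 kcal/mol at B3LYP-D3(BJ)/def2-TZVP; the shift is +5.5 kcal/mol. For this class (296 counted steps), the shift has its median at +5.6 kcal/mol; +5.1 kcal/mol to +6.4 kcal/mol holds eight of ten; this step, one of those counted, lies inside that span. With a further step of this class in hand, add 5.6 kcal/mol to the value at B3LYP-D3(BJ)/def2-SVP, and the result estimates its reaction energy at B3LYP-D3(BJ)/def2-TZVP, give or take 0.8 kcal/mol, as far as that span reaches from the median; what the margin covers is the shift's spread among the counted steps, not the error of either level. On this step: -93.8 kcal/mol plus 5.6 kcal/mol gives -88.2 kcal/mol; the value computed at B3LYP-D3(BJ)/def2-TZVP is -88.3 kcal/mol; the difference, 0.1 kcal/mol, is inside the margin.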